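Bonds to make, read off `[N-:1]=[N+:9]=[O:2].C/[CH:8]=[CH:7]\[N+](=O)[O-]>>C[C@@H:8]1[N:1]=[N:9][O:2][C@@H:7]1[N+](=O)[O-]`: O2-C7 and N1-C8; no bond breaks outright, as drawn. As drawn, from left to right, this step is a 1,3-dipolar cycloaddition of nitrous oxide to an alkene. Nitrous oxide is drawn as the chain N1, N9, O2, with a plus charge on N9 and a minus charge on N1. In the alkene, C7 carries a nitro group and C8 a methyl group, and these two groups stand cis across the C7-C8 double bond; the nitro-bearing carbon takes O2, and the methyl-bearing carbon takes N1. O2-N9 drops to a single bond, and C7-C8 drops to a single bond. The product is a ring of five atoms, C7, C8, N1, N9 and O2, with neither ring nitrogen formally charged. C7 and C8 each keep one hydrogen and are both stereocentres as drawn.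

Barriers are heights above the separated molecules; nothing was optimised in a solvent model: the gas-phase geometries are kept, and the energy in such a model is computed on them as they are; the barriers told here are electronic energies, all at B3LYP-D3(BJ)/def2-SVP. For this step a barrier of 28.7 kcal/mol in a conductor-like polarizable continuum model of acetonitrile stands beside one of 27.2 kcal/mol in the SMD (solvation model based on density) continuum model of acetonitrile; that makes a shift of -1.5 kcal/mol. Looking at all 284 counted steps of this class, the median shift of the barrier is -1.5 kcal/mol; eight of ten lie between -1.9 kcal/mol and -1.2 kcal/mol; this step, itself counted, lies within that span. For a further step that belongs to this class, the estimate of the barrier in the SMD model of acetonitrile is the value in the conductor-like model of acetonitrile less 1.5 kcal/mol; that estimate has a margin of 0.4 kcal/mol, the farthest that the span runs from its median; such a margin leaves each model's own error aside. For the step at hand, 28.7 kcal/mol less 1.5 kcal/mol gives 27.2 kcal/mol, the very value computed in the SMD model of acetonitrile, to the tenth; had nothing been taken off, 1.5 kcal/mol would lie between the two.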